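`Br[c:6]1[n:2][n:11][cH:8][n:9][n:7]1.CO[C:10]#[CH:5]`

Let us begin with the drawing and look at what sits on the reacting atoms. The six-membered ring holds four nitrogens and two carbons. C6 carries the bromine and C8 carries a hydrogen, and each path round the ring from C6 to C8 passes two nitrogens. On the alkyne, C10 carries the methoxy group through its oxygen, and C5 carries a hydrogen. The whole step as drawn is `Br[c:6]1[n:2][n:11][cH:8][n:9][n:7]1.CO[C:10]#[CH:5]>>CO[C:10]1=[CH:5][C@@H:8]2[N:11]=[N:2][C@@:6]1(Br)[N:7]=[N:9]2`.

The step drawn here, read from left to right, is a Diels-Alder reaction of an azine with an alkyne.

Now we read the two sides against each other. C6-C10 forms and C8-C5 forms, so the carbon with the methoxy group ends up bonded to the carbon with the bromine, and the alkyne's hydrogen-bearing carbon ends up bonded to the ring's hydrogen-bearing carbon. In the product, C6 and C8 are joined by three bridges of two atoms each: N2 and N11, N7 and N9, C10 and C5. Each of these three pairs is drawn with a double bond. C6 keeps its bromine and C8 keeps its hydrogen.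

The saddle point of this step and the minima on both sides were optimised at B3LYP-D3(BJ)/def2-SVP. Every other level on our board is a single point on those structures. So we have some open questions. What does going from the geometry's own level to each other level do to the barrier? How high is the barrier at each level? And what is the reaction energy at each of them?

Unless the sentence names something else, read every energy as electronic energy at B3LYP-D3(BJ)/def2-SVP in the gas phase and every barrier as measured from the separated molecules.

We take the shifts one level at a time, and the two levels that share a basis set come first. Set against B3LYP-D3(BJ)/def2-SVP, B3LYP/6-31G(d)//B3LYP-D3(BJ)/def2-SVP raises the barrier, counted from the separated molecules, by 6.3 kcal/mol; both barriers are in electronic energy in the gas phase. With that same basis set, set against B3LYP-D3(BJ)/def2-SVP, M06-2X/6-31G(d)//B3LYP-D3(BJ)/def2-SVP raises the barrier, counted from the separated molecules, by 1.9 kcal/mol; both barriers are in electronic energy in the gas phase. Back on the basis set of the geometry's own level, set against B3LYP-D3(BJ)/def2-SVP, PBE0-D3(BJ)/def2-SVP//B3LYP-D3(BJ)/def2-SVP lowers the barrier, counted from the separated molecules, by 2.7 kcal/mol; both barriers are in electronic energy in the gas phase. The remaining level is the one with the triple-zeta basis set, and set against B3LYP-D3(BJ)/def2-SVP, ωB97X-D/def2-TZVP//B3LYP-D3(BJ)/def2-SVP raises the barrier, counted from the separated molecules, by 7.4 kcal/mol; both barriers are in electronic energy in the gas phase.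

Those are differences, and now we want the barriers themselves, written in the same order of levels beneath the geometry's own. Keeping the structures of the saddle point and of the minima on both sides as B3LYP-D3(BJ)/def2-SVP gave them, the barrier in electronic energy above the separated molecules in the gas phase is 9.7 kcal/mol at B3LYP-D3(BJ)/def2-SVP, 16.0 kcal/mol at B3LYP/6-31G(d), 11.6 kcal/mol at M06-2X/6-31G(d), 7.0 kcal/mol at PBE0-D3(BJ)/def2-SVP and 17.1 kcal/mol at ωB97X-D/def2-TZVP.

That leaves the two ends of the step, the separated reactants and the relaxed product. The calculation gives a -46.9 kcal/mol reaction energy at B3LYP-D3(BJ)/def2-SVP in the gas phase, in electronic energy, between the separate, relaxed molecules of the two sides. Beside it on the board we write a -42.7 kcal/mol reaction energy at B3LYP/6-31G(d)//B3LYP-D3(BJ)/def2-SVP in the gas phase, in electronic energy, between the separate, relaxed molecules of the two sides, and then a -51.6 kcal/mol reaction energy at M06-2X/6-31G(d)//B3LYP-D3(BJ)/def2-SVP in the gas phase, in electronic energy, between the separate, relaxed molecules of the two sides. The two remaining entries are a -55.9 kcal/mol reaction energy at PBE0-D3(BJ)/def2-SVP//B3LYP-D3(BJ)/def2-SVP in the gas phase, in electronic energy, between the separate, relaxed molecules of the two sides and a -44.9 kcal/mol reaction energy at ωB97X-D/def2-TZVP//B3LYP-D3(BJ)/def2-SVP in the gas phase, in electronic energy, between the separate, relaxed molecules of the two sides.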